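Look first at what sits on the reacting atoms. The diene `[CH2:2]=[CH:7]/[CH:5]=[CH:8]/F` carries a fluorine on C8 and ends in a plain methylene group at C2. The aldehyde `CC(C)[CH:9]=[O:6]` has an isopropyl group on C9, next to O6. Which bonds must change? C8-C9 forms and C2-O6 forms, while C5-C7 rises to a double bond and C2-C7, C5-C8 and C9-O6 drop to single bonds. The product `CC(C)[C@H]1OCC=C[C@@H]1F` is a ring of six atoms with fluorine and isopropyl on neighbouring carbons. The reacting atoms form a ring of six atoms at the saddle point, in the exo shape.

What would you expect with no computer at hand? The forecaster reasoned that fluorine pulls and pushes electrons at once, so that it would do little to polarise the diene. It thought that a plain aldehyde should be a poor partner for a simple diene, and that the climb should be high for that reason. For the reaction energy the forecaster argued that the carbonyl pi bond should cost more to give up than an alkene pi bond. It expected a release of energy below that of an all-carbon case, with the diene also expected to give up its conjugation with fluorine.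

Now you need a convention: what follows is electronic energy at ωB97M-V/def2-TZVP on geometries from B3LYP-D3(BJ)/def2-SVP in the gas phase wherever nothing else is named, with each barrier counted from the separated molecules. For this saddle point the calculation finds a 28.4 kcal/mol barrier in electronic energy above the separated molecules at ωB97M-V/def2-TZVP//B3LYP-D3(BJ)/def2-SVP in the gas phase. On the height of the climb, the blind forecast of 23.0 kcal/mol for the barrier in electronic energy above the separated molecules at ωB97M-V/def2-TZVP//B3LYP-D3(BJ)/def2-SVP in the gas phase lies 5.4 kcal/mol under the calculated value. The other side of the path lies at a reaction energy in electronic energy between the separate, relaxed molecules of the two sides at ωB97M-V/def2-TZVP//B3LYP-D3(BJ)/def2-SVP in the gas phase that comes to -27.3 kcal/mol. The blind forecast of -21.0 kcal/mol for the reaction energy in electronic energy between the separate, relaxed molecules of the two sides at ωB97M-V/def2-TZVP//B3LYP-D3(BJ)/def2-SVP in the gas phase lies 6.3 kcal/mol over the calculated value.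

From where else can you count? The two partners form a complex, and from that zero you get a 30.6 kcal/mol barrier in electronic energy above the complex of the two partners at ωB97M-V/def2-TZVP//B3LYP-D3(BJ)/def2-SVP in the gas phase. At the geometry's own level, counted from the complex of the two partners the barrier in electronic energy at B3LYP-D3(BJ)/def2-SVP in the gas phase is 3.9 kcal/mol higher than counted from the separated molecules. The depth of the complex is no sharp number here: in a double-zeta basis close partners borrow each other's basis functions, and that lowers both the complex and the transition state by a few kcal/mol against the separated molecules.

What do other levels say on the same geometries? Here with the saddle point and the minima on both sides kept as optimised at B3LYP-D3(BJ)/def2-SVP, the barrier in electronic energy above the separated molecules in the gas phase comes to 22.6 kcal/mol at B3LYP-D3(BJ)/def2-SVP, 29.4 kcal/mol at B3LYP/6-31G(d), 28.1 kcal/mol at M06-2X/def2-TZVP, 26.4 kcal/mol at ωB97X-D/def2-SVP and 28.4 kcal/mol at ωB97M-V/def2-TZVP. Taken one by one, going from B3LYP-D3(BJ)/def2-SVP to B3LYP/6-31G(d)//B3LYP-D3(BJ)/def2-SVP, in electronic energy in the gas phase, raises the barrier, counted from the separated molecules, by 6.8 kcal/mol. Likewise, going from B3LYP-D3(BJ)/def2-SVP to M06-2X/def2-TZVP//B3LYP-D3(BJ)/def2-SVP, in electronic energy in the gas phase, raises the barrier, counted from the separated molecules, by 5.5 kcal/mol. Then going from B3LYP-D3(BJ)/def2-SVP to ωB97X-D/def2-SVP//B3LYP-D3(BJ)/def2-SVP, in electronic energy in the gas phase, raises the barrier, counted from the separated molecules, by 3.8 kcal/mol.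

And a solvent model? For acetonitrile, going from the gas phase to a conductor-like polarizable continuum model of acetonitrile at B3LYP-D3(BJ)/def2-SVP, in electronic energy, raises the barrier, counted from the separated molecules, by 1.5 kcal/mol, and going from the gas phase to the SMD (solvation model based on density) continuum model of acetonitrile at B3LYP-D3(BJ)/def2-SVP, in electronic energy, moves the barrier, counted from the separated molecules, by 0.9 kcal/mol, which counts as about the same. For toluene, going from the gas phase to a conductor-like polarizable continuum model of toluene at B3LYP-D3(BJ)/def2-SVP, in electronic energy, moves the barrier, counted from the separated molecules, by 0.8 kcal/mol, which counts as about the same, and going from the gas phase to the SMD (solvation model based on density) continuum model of toluene at B3LYP-D3(BJ)/def2-SVP, in electronic energy, moves the barrier, counted from the separated molecules, by 0.7 kcal/mol, which counts as about the same.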